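At the reactant end of the path two partners stand with all their drawn bonds in place. One partner is `[CH2:5]=[O+:9][O-:7]`: one carbon, C5, and two oxygens in a row. C5 is a methylene end, double-bonded to O9, which carries a formal plus charge, and O9 is joined to O7, which carries a formal minus charge. O7 holds no hydrogen as drawn. The other partner is `CC(=O)OCCCCC[OH:1]`: a chain of five methylene carbons with an ester group at one end and a free alcohol at the other, where O1 is tied to the last carbon of the chain and to H1. Written as one line, the step is `[CH2:5]=[O+:9][O-:7].CC(=O)OCCCCC[OH:1]>>CC(=O)OCCCCC[O:1][CH2:5][O:9][OH:7]`. As drawn, from left to right, this step is an addition of the O-H bond of a single water or alcohol molecule across a carbonyl oxide, computed in the gas phase.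

I read the drawing the way I read any reaction scheme, by asking where each atom has to end up. The alcohol oxygen O1 has to end up on carbon C5, so C5-O1 forms. The hydrogen H1 has to move from O1 to O7, so O1-H1 breaks and O7-H1 forms. That makes two bonds formed and one broken. C5-O9 drops to a single bond. Five atoms take part in the drawn change: O1, H1, C5, O9 and O7. The formal charges are gone in `CC(=O)OCCCCC[O:1][CH2:5][O:9][OH:7]`, a neutral molecule in which the atoms run O1, C5, O9, O7, H1 in a row. The ester group at the far end of the chain stays as drawn on both sides.

Now for the ground rules of the numbers. The setting, unless another is named: electronic energy, B3LYP-D3(BJ)/def2-SVP, the gas phase, with a barrier measured from the complex of the two partners. Bond orders are Wiberg bond orders in the IAO basis.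

The atoms to watch are O1 and H1, the pair that has to come apart, and C5 and O7, the two atoms they end up on. Along the computed path, the point at 26% of the stretch of the path in which the bonds change has an electronic energy at B3LYP-D3(BJ)/def2-SVP in the gas phase of 2.3 kcal/mol above the complex of the two partners, with 2.11 Å for C5-O1 (bond order 0.27), 1.66 Å for O7-H1 (0.17), 1.02 Å for O1-H1 (0.70).

Where does the transition state lie? The transition state lies at 32% of the stretch of the path in which the bonds change.

How high is the barrier at that transition state? The calculation finds a barrier of 2.4 kcal/mol above the complex of the two partners, in electronic energy at B3LYP-D3(BJ)/def2-SVP in the gas phase. Beside it stands a barrier of 1.8 kcal/mol above the complex of the two partners, in electronic energy at ωB97M-V/def2-TZVP//B3LYP-D3(BJ)/def2-SVP in the gas phase.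

How far have the three drawn bonds come at the transition state? At the transition state the three forming and breaking bonds stand, on average, at 18% of their change in bond order; under 40% counts as early and over 60% as late, so it is early; the per cent of the stretch measures something else, the place on the way.

The path runs in one stage.

Now back to C5-O1, O7-H1 and O1-H1, the three bonds from the drawing. In the calculation, the point at 100% of the stretch of the path in which the bonds change has an electronic energy at B3LYP-D3(BJ)/def2-SVP in the gas phase of 31.5 kcal/mol below the complex of the two partners, with 1.47 Å for C5-O1 (bond order 0.92), 0.99 Å for O7-H1 (0.77), 1.70 Å for O1-H1 (0.10).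

At 100% of that stretch the path is not yet at its end: the energy there lies 16.8 kcal/mol above the minimum at the product end of the path. Over the whole path the calculation gives a -48.3 kcal/mol reaction energy between the minima at the two ends of the path, in electronic energy at B3LYP-D3(BJ)/def2-SVP in the gas phase.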